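Take the step as drawn, and look at the groups on and next to the reacting atoms: `O=c1o[cH:8][cH:6][c:4](C(F)(F)F)[cH:5]1.FC(F)(F)[C:7]#[CH:1]>>O=C1O[C@H:8]2[CH:6]=[C:4](C(F)(F)F)[C@@H:5]1[CH:1]=[C:7]2C(F)(F)F`. The step drawn here, read from left to right, is a Diels-Alder reaction of a 2-pyrone with an alkyne. What stands on the left? The pyrone `O=c1[cH:5][c:4](C(F)(F)F)[cH:6][cH:8]o1` is a six-membered ring with one ring oxygen and a carbonyl carbon beside that oxygen. C8 is the ring carbon bonded to the ring oxygen, and it carries a hydrogen. C5 is the ring carbon bonded to the carbonyl carbon, and it carries a hydrogen too. Next to C5 stands C4, which bears a trifluoromethyl group, and C6, with its hydrogen, links C4 to C8. The alkyne `[CH:1]#[C:7]C(F)(F)F` has a hydrogen on C1 and a trifluoromethyl group on C7. What stands on the right? The product `O=C1O[C@H:8]2[CH:6]=[C:4](C(F)(F)F)[C@@H:5]1[CH:1]=[C:7]2C(F)(F)F` is a bridged bicyclic lactone. Its bridgeheads are C8 and C5, joined by three two-atom bridges: the ring oxygen with the carbonyl carbon, C6 with C4, and C1 with C7. Which bonds are new? C5-C1 forms, joining the carbon beside the carbonyl to the hydrogen-bearing alkyne carbon. C8-C7 forms as well, joining the oxygen-bearing carbon to the alkyne carbon with the trifluoromethyl group. And which are gone? No bond breaks in the drawing; the change lies in bond order. C5-C4 drops to a single bond, C6-C8 drops to a single bond, and C4-C6 rises to a double bond. C1-C7 is a triple bond on the left and a double bond on the right. All energies are electronic energies in the gas phase; the two levels differ in how the energy is computed, not in the structures: the geometries are those of B3LYP-D3(BJ)/def2-SVP; a reaction energy is the difference between the separate, relaxed molecules of the two sides. This step's reaction energy reads -42.5 kcal/mol at M06-2X/def2-TZVP and -47.1 kcal/mol at ωB97M-V/def2-TZVP, a shift of -4.6 kcal/mol. Within the class, over 389 counted steps, the shift has a median of -4.9 kcal/mol, eight of ten from -5.9 kcal/mol to -4.3 kcal/mol; this step is among those counted and lies inside that span. For a further step of this class, take 4.9 kcal/mol off its reaction energy at M06-2X/def2-TZVP to estimate the one at ωB97M-V/def2-TZVP, give or take 1.0 kcal/mol (how far that span reaches from its median); the margin is on the shift between the two levels alone, not on how accurate either level is. Worked on this step, -42.5 kcal/mol less 4.9 kcal/mol makes -47.4 kcal/mol, against -47.1 kcal/mol at ωB97M-V/def2-TZVP, 0.3 kcal/mol away, inside the margin.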